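In `CC(=O)[C:7]#[N+:6][S-:9].c1csc([CH:3]=[O:2])c1>>CC(=O)[C:7]1=[N:6][S:9][O:2][C@@H:3]1c1cccs1`, an acetyl group sits on C7 of the nitrile sulfide, and a thiophene ring, joined through the carbon next to its sulfur, sits on the aldehyde carbon C3, which also bears a hydrogen. As drawn, from left to right, this step is a 1,3-dipolar cycloaddition of a nitrile sulfide to a carbonyl group. This way round is one of two ways in which these two partners could add; calculation alone does not settle which way such partners take in an experiment. In the nitrile sulfide, C7 is triply bonded to N6, which carries a formal positive charge, and N6 is bonded to S9, which carries a formal negative charge. In the aldehyde, C3 is doubly bonded to O2. The product side holds one neutral molecule, built around a new ring of five members: one nitrogen, one sulfur, one oxygen and two carbons. The bond C7-C3 forms between the nitrile carbon and the aldehyde carbon. The bond S9-O2 forms between the sulfur and the carbonyl oxygen. The bond C3-O2 drops to a single bond. C7-N6 is drawn as a triple bond in the reactant and as a double bond in the product. In the product, C3 carries a hydrogen, the thiophene ring, O2 and C7, and is drawn as a stereocentre of defined configuration. C7 carries the acetyl group, N6 and C3. By reaction energy is meant the difference between the separate, relaxed molecules of the two sides; only the level of the energy changes: the geometries are those of B3LYP-D3(BJ)/def2-SVP; electronic energies in the gas phase are used throughout. This step's reaction energy is -15.6 kcal/mol at B3LYP-D3(BJ)/def2-SVP and -16.2 kcal/mol at B3LYP-D3(BJ)/def2-TZVP: the reaction energy shifts by -0.6 kcal/mol. In this class, with 63 steps counted, the median shift is +2.9 kcal/mol, with eight of ten between +2.2 kcal/mol and +3.5 kcal/mol; this step is not among those counted; it lies under that span. Given a further step of the class, add 2.9 kcal/mol to its reaction energy at B3LYP-D3(BJ)/def2-SVP to estimate the one at B3LYP-D3(BJ)/def2-TZVP, give or take 0.7 kcal/mol, that span's farthest reach from its median; that margin is on the change of level alone. This step by the rule: -15.6 kcal/mol plus 2.9 kcal/mol comes to -12.7 kcal/mol; at B3LYP-D3(BJ)/def2-TZVP the calculation gives -16.2 kcal/mol; 3.5 kcal/mol apart, outside the margin. For steps of this kind the more reliable ωB97M-V/def2-TZVP puts the reaction energy about 11 kcal/mol lower than B3LYP-D3(BJ)/def2-TZVP does, which would make it about -27 kcal/mol for this step.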